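Question: which bonds change on the way from the two molecules below to their product, and what does the barrier of the step come to?

In `CC/[CH:3]=[N+:6](/C)[O-:2]`, C3 bears an ethyl group and one hydrogen and is double-bonded to N6, which carries a methyl group and the positive charge; O2, attached to N6, carries the negative charge. In `C[C:9]([N+](=O)[O-])=[CH2:1]`, C9 bears a methyl group and a nitro group and is double-bonded to C1, a methylene end. The product is `CC[C@@H:3]1[N:6](C)[O:2][CH2:1][C@:9]1(C)[N+](=O)[O-]`. The step drawn here, read from left to right, is a 1,3-dipolar cycloaddition of a nitrone to an alkene.

Two bonds form: C3-C9 joins the two substituted carbons, and O2-C1 joins the nitrone oxygen to the methylene end. C3-N6 drops to a single bond. C9-C1 drops to a single bond as well. The new ring has five atoms: C3, N6, O2, C1 and C9. In it, C3 is a stereocentre bearing the ethyl group and hydrogen, C9 is a stereocentre bearing the methyl and nitro groups, and N6 is a neutral nitrogen bearing the methyl group.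

B3LYP-D3(BJ)/def2-SVP, gas phase, for energies, geometries and harmonic frequencies alike; in this class two molecules meet at the saddle point, and both barriers count from the separated molecules. This step's numbers are for its exo transition state, which lies above the endo one. Zero-point energy is what a molecule's vibrations keep at absolute zero; a barrier takes in its change from starting point to saddle point. This step's barrier: 5.6 kcal/mol in electronic energy, 7.2 kcal/mol with zero-point energy; the correction is +1.6 kcal/mol. Among 319 steps of this class the correction runs from +1.2 kcal/mol to +1.9 kcal/mol in four cases of five, with +1.6 kcal/mol as its median; the step told here lies inside that range. An estimate for a further step of the class: its electronic barrier and 1.6 kcal/mol on top, give or take 0.4 kcal/mol; at least four counted steps in five bear that out. Checked on this step itself: 7.2 kcal/mol from the rule, 7.2 kcal/mol from the calculation, a distance of 0.0 kcal/mol, inside the margin.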